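`COc1cccc([C@@H:8]2[N:9]=[C:7](OC)[CH2:1]2)c1`

The bonds at stake are C1-C8, C1-C7, N9-C8 and C7-N9, which are the four bonds of one ring, in the step `COc1cccc([C@@H:8]2[N:9]=[C:7](OC)[CH2:1]2)c1>>COc1cccc(/[CH:8]=[N:9]/[C:7](OC)=[CH2:1])c1`. The step drawn here, read from left to right, is a four-electron ring opening of a 1-azetine.

What is the molecule on the left? It is a four-membered ring of three carbons and one nitrogen. Going round the ring, C7 carries a double bond to N9, N9 is singly bonded to C8, C8 to C1, and C1 back to C7. Every other ring bond is single, and the ring holds that one double bond.

What is the molecule on the right? It is an open chain of the same four atoms, running C1, C7, N9, C8. Double, single and double bonds alternate along it, and the two ends of the chain are C1 and C8.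

Which bond is lost? C1-C8 breaks, and this is the one bond that goes entirely. No pair of atoms is newly joined: every link in the open chain is already present in the ring.

What becomes of the three ring bonds that remain? C1-C7 rises to a double bond. N9-C8 also rises to a double bond. C7-N9 drops to a single bond. The double bond of the ring has thus moved to the other side of N9 and C7, and a second one has appeared in the chain.

What does C8 bear? It carries one hydrogen and a phenyl ring, and that phenyl ring has a methoxy group in the meta position. In the azetine C8 is a stereocentre, drawn with one configuration. In the open chain it is a doubly bonded carbon with the same hydrogen and the same aryl group, and the stereocentre is gone.

What does C7 bear? It carries a methoxy group through oxygen, in the ring and in the chain alike.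

And the two remaining atoms? C1 is a methylene group, with two hydrogens on both sides of the arrow, and it becomes the bare end of the chain. N9 carries no substituent at all, and it stands between C7 and C8 throughout.

Energies are electronic, at B3LYP-D3(BJ)/def2-SVP in the gas phase, counted from the minimum at the reactant end of the path; how far a bond has come means the share made of its change in Wiberg bond order between the path's two ends. 28.3 kcal/mol is the barrier, -2.3 kcal/mol the reaction energy. The saddle point in numbers: C1-C8 2.16 Å (bond order 0.53). 48%: so far the breaking bond has come at the saddle point; over 284 steps of the class, computed alike, the median is 46%, and the middle eight tenths run from 44% to 50%: this step lies inside that span. Halved at the median of their reaction energies, -6.2 kcal/mol, these steps show a median of 45% at the saddle points of the more downhill half and of 47% in the other half: in this class the bonds have come less far at the saddle points of the more downhill steps; this step is of the less downhill half. Beside two other classes computed alike, from the most downhill on, each with its median reaction energy and the median of how far the bonds have come at its saddle points: 222 steps of the kind a diimide reduction of an alkene: -71.4 kcal/mol, 21%; 614 steps of the kind a hetero-Diels-Alder reaction of a diene with a heterodienophile: -15.4 kcal/mol, 43%; this step's own class, 284 steps: -6.2 kcal/mol, 46%. Within 4 points of the median of this step's class: there lie eight of ten or more of its steps, and so much a next step of the class has to allow for; less far the more downhill that next step is. On the same geometries the more reliable ωB97M-V/def2-TZVP gives this step a barrier of 33.5 kcal/mol and a reaction energy of +4.3 kcal/mol. In electronic energy the path therefore ends above its start, not below. At ωB97M-V/def2-TZVP the median reaction energy for this step's class would be about -1 kcal/mol in place of -6.2 kcal/mol.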